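`O=[c:7]1[o:5][n:9][c:1](-[c:2]2ccc(Cc3ccccc3)nc2)[o:3]1`

The reactant is built around a five-membered ring that runs C1, O3, C7, O5, N9 and back to C1. C7 sits between the two ring oxygens O3 and O5 and carries a carbonyl oxygen outside the ring. C1 sits between O3 and N9 and carries the one large substituent, a six-membered ring with one ring nitrogen, attached through its carbon C2. N9 has only its two ring neighbours, C1 and O5, and bears no group of its own. In the six-membered ring, one ring carbon lies between C2 and the ring nitrogen, and the carbon opposite C2 bears a benzyl group, a methylene carbon joined to a phenyl ring. The reaction as drawn is `O=[c:7]1[o:5][n:9][c:1](-[c:2]2ccc(Cc3ccccc3)nc2)[o:3]1>>O=[C:7]=[O:5].c1ccc(Cc2cc[c:2]([N:9]=[C:1]=[O:3])cn2)cc1`.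

The right-hand side holds two molecules: carbon dioxide, `O=[C:7]=[O:5]`, and the isocyanate `[O:3]=[C:1]=[N:9][c:2]1ccc(Cc2ccccc2)nc1`. Atom by atom, the carbon dioxide contains C7, O5 and the former carbonyl oxygen. The isocyanate contains C1, O3 and N9 in a chain, and its nitrogen N9 now carries the nitrogen-containing six-membered ring. That ring has therefore changed its point of attachment: C2-C1 breaks and C2-N9 forms. O5 leaves with C7, so N9-O5 breaks. O3 stays on C1, so C7-O3 breaks. Three bonds of the reactant are lost and one new bond appears, and the five-membered ring is gone from both products. C1-O3 rises to a double bond, and O5-C7 rises to a double bond. The benzyl group and both six-membered rings pass through the step untouched, and the whole reorganisation belongs to a single step with one saddle point. How high does that saddle point lie?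

Energies are electronic, at B3LYP-D3(BJ)/def2-SVP; the barrier is counted from the minimum at the reactant end of the path; each number in a solvent rests on single points at the gas-phase geometries and is set against the gas phase; 0.5 kcal/mol or less counts as about the same. For this ring opening the calculation finds a barrier of 41.8 kcal/mol in the gas phase. Acetonitrile leaves the barrier unchanged to the tenth of a kcal/mol in the conductor-like model and lowers it by 0.1 kcal/mol in SMD: both count as about the same as in the gas phase. Toluene leaves the barrier unchanged to the tenth of a kcal/mol in the conductor-like model and leaves it unchanged to the tenth of a kcal/mol in SMD: both count as about the same as in the gas phase. Between the two solvents in the conductor-like model the barrier differs by 0.0 kcal/mol, which counts as about the same. Charges are IAO charges. The labelled atoms as drawn are the five ring atoms C1, O3, C7, O5 and N9 and the carbon C2 of the nitrogen-containing six-membered ring, and at them C2-N9 forms, C2-C1 breaks, N9-O5 breaks, C7-O3 breaks, C1-O3 rises to a double bond and O5-C7 rises to a double bond. At the transition state the labelled atoms bear 0.33 e more charge, signs aside, than at the reactant end of the path. Take 100 steps computed alike whose labelled atoms bear over 0.10 e more charge, signs aside, at the transition state: acetonitrile in the conductor-like model lowers the barrier in 62 of them, leaves it about the same in 21 and raises it in 17; this step is among the 21 with about the same barrier; in SMD acetonitrile leaves this step's barrier about the same.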